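The (methoxycarbonyl)methyl member: `COC(=O)CC[C:3](=[O:8])[CH2:9][SiH3:4]>>COC(=O)CC[C:3]([O:8][SiH3:4])=[CH2:9]`

The 3-pyridyl member: `c1cncc(C[C:3](=[O:8])[CH2:9][SiH3:4])c1>>c1cncc(C[C:3]([O:8][SiH3:4])=[CH2:9])c1`

As drawn, from left to right, either reaction is a 1,3-shift of a silyl group from carbon to oxygen.

Same core in both: a ketone whose carbonyl carbon C3 holds O8 by a double bond and is also joined to C9, a methylene carbon carrying a silyl group. That silyl silicon is Si4, with three hydrogens on it. The bond changes are shared as well: Si4-O8 forms and Si4-C9 breaks, while C3-O8 drops to a single bond and C9-C3 rises to a double bond. The third substituent on C3 is an unlabelled methylene, present in both molecules. What hangs on that methylene is the one change. In the (methoxycarbonyl)methyl member it carries a second methylene ending in a methyl ester, making the molecule a keto ester. In the 3-pyridyl member it carries a six-membered ring with one nitrogen, making the molecule a pyridylmethyl ketone. Note the position: the changed group sits one carbon away from C3, on no reacting atom but on a neighbour of one. Both products are silyl enol ethers: C9 is now a terminal methylene double-bonded to C3, and O8 links C3 to Si4. The ester and the pyridine ring are drawn unchanged.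

Each structure is the one optimised at B3LYP-D3(BJ)/def2-SVP, whatever the level of its energy; electronic energy and the gas phase apply to every barrier here; a gap is called only where it is larger than 1.0 kcal/mol; the zero of both barriers is the reactant at its lowest located minimum.

At B3LYP/def2-SVP one finds a barrier of 32.7 kcal/mol for the (methoxycarbonyl)methyl member and of 30.6 kcal/mol for the 3-pyridyl member: the 3-pyridyl member has the lower barrier, by 2.1 kcal/mol.

The barriers at B3LYP-D3(BJ)/def2-SVP are 32.2 kcal/mol for the (methoxycarbonyl)methyl member and 33.1 kcal/mol for the 3-pyridyl member: the two lie 0.9 kcal/mol apart, too close to call.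

From B3LYP/def2-SVP to B3LYP-D3(BJ)/def2-SVP the (methoxycarbonyl)methyl member's barrier moves by -0.5 kcal/mol and the 3-pyridyl member's by +2.5 kcal/mol; the 3-pyridyl member's barrier less the (methoxycarbonyl)methyl member's makes a gap of -2.1 kcal/mol before the change and of +0.9 kcal/mol after, a move of 3.0 kcal/mol.

Over 196 counted pairs, made of 185 reactions of this class, the sizes of the moves have these medians: 0.7 kcal/mol for a barrier, 0.5 kcal/mol for a gap; for eight of ten gaps the move is 1.2 kcal/mol or less; where the gap is called at B3LYP/def2-SVP, in 139 pairs, the order holds at B3LYP-D3(BJ)/def2-SVP in 109, turns in 2 and is too close to call in 28; the count takes in this pair too.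

If a further pair of this class is in question, the gap at B3LYP/def2-SVP stands for the gap at B3LYP-D3(BJ)/def2-SVP, give or take 1.2 kcal/mol in eight cases of ten; the barriers themselves move somewhat further: 0.7 kcal/mol in the median against 0.5 kcal/mol, less than twice as far; none of these numbers says how accurate either level is.

For this pair the gap's move is 3.0 kcal/mol: beyond the 1.2 kcal/mol that covers eight cases of ten; the pair's order, called at B3LYP/def2-SVP, comes too close to call at B3LYP-D3(BJ)/def2-SVP.

How often such an estimate holds was counted on some computed cases of the class; for further cases it may hold less often.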